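Look at the two structures with me, and begin where the forecaster began. The forecaster thought at once of a cycloaddition between a four-carbon diene and the carbon-carbon double bond of an unsaturated aldehyde. Before we follow that thought, let us settle the names: partner A is `[CH2:1]=[CH:8][C:2](=[CH2:6])OC`, which bears C1, C2, C6 and C8, and partner B is `O=C/[CH:5]=[CH:4]/C(F)(F)F`, which bears C4 and C5. What can you read off the drawings yourself? The methoxy group stands on C2, the aldehyde group on C5 and the trifluoromethyl group on C4. C1-C4 forms and C6-C5 forms, so a six-membered ring closes. In the drawn product C8-C2 rises to a double bond. C1-C8, C2-C6 and C4-C5 each drop to a single bond.

Now the reasoning from the structures alone. The forecaster reasoned, mistakenly, that the alkoxy group would push electron density toward the diene terminus C1, whereas a donor on C2 in fact enriches the other terminus, C6. It thought that the aldehyde and the trifluoromethyl group would pull density out of the other molecule, and that C4 would be its most electrophilic carbon. From this pairing the forecaster expected C1-C4 to be the shorter of the two forming bonds at the saddle point. It expected the trifluoromethyl group on C4 to keep that contact from becoming very short. The bond at C5, next to the carbonyl, was expected to be clearly longer. How high should the barrier be? The forecaster argued that the complementary polarisation of the two molecules should bring it below that of an unactivated pair. It also reasoned that the trifluoromethyl group would add a cost at the very carbon where the main bond forms, so that the lowering should stay limited. And where along the path should the saddle point lie? The forecaster reasoned that two sigma bonds would be bought at the price of two pi bonds, so the reaction should release much energy. From that it inferred that the transition state would come early, with long forming bonds.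

That is all one can do without a computer, so now we turn to the computed path. To begin with its outline, the path has a single stage. At the saddle point the reacting atoms form a ring of six atoms, in the endo arrangement. What separates the two carbons that the forecaster paired? The optimised saddle point has C1-C4 at 2.19 Å at the transition state. On that distance, the forecast of 2.18 Å for C1-C4 was 0.01 Å too short, which counts as a hit. And the other contact? There the structure shows C6-C5 at 2.47 Å. The forecast of 2.58 Å for C6-C5 was 0.11 Å too long, which counts as a hit. For scale, the finished ring has C1-C4 at 1.54 Å at the product end of the path and C6-C5 at 1.53 Å.

Distances are one measure, and bond orders and charges are another. A word on definitions: charges are IAO charges and bond orders are Wiberg bond orders in the IAO basis, at B3LYP-D3(BJ)/def2-SVP. Does charge move between the two molecules? In the calculation, partner A has given up 0.19 e of charge at the transition state. How far have the new bonds come? By bond order, C1-C4 has covered 37% of the way to its product bond order at the transition state, and C6-C5 has covered 23% of the way to its product bond order. As a single figure, the two forming bonds have made 30% of their change in bond order on average. Where that places the saddle point on the path: the blind forecast that the transition state would be early holds: the saddle point is early.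

Now the energies, and you need the convention for them: the level is ωB97M-V/def2-TZVP//B3LYP-D3(BJ)/def2-SVP in the gas phase and the energies are given in electronic energy, unless something else is named; a barrier is counted from the separated molecules. What does ring closure return? The computed result is a reaction energy in electronic energy between the separate, relaxed molecules of the two sides at ωB97M-V/def2-TZVP//B3LYP-D3(BJ)/def2-SVP in the gas phase that comes to -50.1 kcal/mol. And how high is the climb to the saddle point? The functionals spread out here: keeping the structures of the saddle point and of the minima on both sides as B3LYP-D3(BJ)/def2-SVP gave them, the barrier in electronic energy above the separated molecules in the gas phase is 6.2 kcal/mol at B3LYP-D3(BJ)/def2-SVP, 5.8 kcal/mol at B3LYP-D3(BJ)/6-31G(d), 11.4 kcal/mol at M06-2X/6-311+G(d,p), 16.3 kcal/mol at ωB97X-D/def2-TZVP and 14.6 kcal/mol at ωB97M-V/def2-TZVP. For the barrier itself, the blind forecast of 15.0 kcal/mol for the barrier in electronic energy above the separated molecules at ωB97M-V/def2-TZVP//B3LYP-D3(BJ)/def2-SVP in the gas phase was 0.4 kcal/mol too high, which counts as a hit.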